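`C[C@:7]1([N+](=O)[O-])[CH:5]=[CH:1][CH2:6]1`

Four bonds among four carbons, C7-C6, C7-C5, C1-C6 and C5-C1, are the ones that have to be made and broken in `C[C@:7]1([N+](=O)[O-])[CH:5]=[CH:1][CH2:6]1>>C/[C:7]([N+](=O)[O-])=[CH:5]/[CH:1]=[CH2:6]`. As drawn, from left to right, this step is an electrocyclic ring opening of a cyclobutene.

The reactant holds a four-membered carbon ring with one double bond in it. Its members are C7, C5, C1 and C6, linked in that order, with C6 bonded back to C7. C7 is the quaternary ring carbon and, as drawn, a stereocentre: it bears a methyl group and a nitro group, and its two ring neighbours are C5 and C6. The nitro group is attached through its nitrogen, which carries the formal positive charge, and the formal negative charge sits on one of its two oxygens. C5 and C1 are the two alkene carbons of the ring, each with one hydrogen. C6 is the methylene carbon of the ring, bonded to C1 and C7. C7-C6 is a single bond between the substituted carbon and the methylene carbon, and it lies across the ring from the double bond C5-C1.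

One bond breaks, C7-C6, and no pair of atoms that was unbonded in the reactant becomes bonded. C7-C5 rises to a double bond. C1-C6 rises to a double bond. C5-C1 drops to a single bond. What is new in the product is an open chain of these four carbons: C6 is now a methylene end, and C7 is an alkene carbon that still bears its methyl and nitro groups, with the drawn double bond placing the methyl group trans to C1. The stereocentre at C7 is gone. Every hydrogen stays on its carbon.

Counted from the reactant at its lowest located minimum; in this class one molecule passes through the saddle point; all at B3LYP-D3(BJ)/def2-SVP, geometries and harmonic frequencies too, as an ideal gas at 298.15 K and 1 atm. Added here are the changes in zero-point energy and thermal enthalpy and the entropy term, which is minus the temperature times the change in entropy. The barrier goes from 35.4 kcal/mol in electronic energy to 33.9 kcal/mol in free energy: by -1.5 kcal/mol. Over 208 counted reactions of the class: a median of -1.8 kcal/mol, -2.5 kcal/mol to -1.3 kcal/mol for four in five; here it lies inside that range. Taking 1.8 kcal/mol off the electronic barrier of each of these reactions gave the one in free energy to within 0.7 kcal/mol in at least four cases in five: the margin to keep. Here: 33.6 kcal/mol with the median correction, 33.9 kcal/mol by the calculation: 0.3 kcal/mol apart, inside the margin.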